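What separates the two alkenes that can come out of the four-membered ring `CCO[C@@H:9]1[C:5](=O)[C:7](OC)=[C:3]1OC` once C5-C9 breaks? Let us walk round the ring at the board. C9 carries the ethoxy group and a hydrogen, C5 is the carbonyl carbon, and C7 and C3 each carry a methoxy group and share the ring's double bond. We cut C5-C9, the one bond that the drawing breaks. Then we redraw the rest: C5-C7 rises to a double bond, C3-C9 rises to a double bond, and C7-C3 drops to a single bond. Now C5 has double bonds on both sides, to C7 and to its oxygen, and the ring has become an open chain.

Here is the fork. Both paths change the same bonds, and they differ in geometry alone: the new alkene between C3 and C9 can be Z or E. On the left of the board we write the first path, `CCO[C@@H:9]1[C:5](=O)[C:7](OC)=[C:3]1OC>>CCO/[CH:9]=[C:3](\OC)[C:7](OC)=[C:5]=O`, which ends in the Z-alkene `CCO/C=C(\OC)C(=C=O)OC`. On the right we write the second path, `CCO[C@H:9]1[C:5](=O)[C:7](OC)=[C:3]1OC>>CCO/[CH:9]=[C:3](/OC)[C:7](OC)=[C:5]=O`, which ends in the E-alkene `CCO/C=C(/OC)C(=C=O)OC`. The starting rings in these drawings are mirror images, but either enantiomer can take either path.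

Two questions are open. How far has the breaking bond come at each transition state? And how high does each transition state stand?

We take the bond first, and we need a yardstick for it: the bond orders are of Wiberg's kind, in the IAO basis, at B3LYP-D3(BJ)/def2-SVP. On the first path, C5-C9 stands at 67% of its change in bond order at the Z-alkene transition state. Turning to the second path, C5-C9 stands at 66% of its change in bond order at the E-alkene transition state. Placing both saddle points between reactant and product, the transition state is late in both paths.

Now the heights, and first the convention: unless something else is named, barriers are counted from the reactant at its lowest located minimum and given in electronic energy, in the gas phase, at ωB97M-V/def2-TZVP//B3LYP-D3(BJ)/def2-SVP. Setting the two saddle points next to each other, from the Z-alkene path to the E-alkene path the barrier in electronic energy above the reactant at its lowest located minimum at ωB97M-V/def2-TZVP//B3LYP-D3(BJ)/def2-SVP in the gas phase goes up by 9.3 kcal/mol, from 28.9 kcal/mol to 38.2 kcal/mol. For the verdict on this pair, the Z-alkene path is favoured over the E-alkene path, of the paths computed.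

Let us now put the two paths next to each other, one question at a time. How does the breaking bond compare at the two saddle points? Here the share of its change in bond order that C5-C9 has made at the Z-alkene transition state, 67%, and that at the E-alkene transition state, 66%, are about the same. Next we look at the other end of each path, at the open chains themselves, where the reaction energy in electronic energy between the reactant and the product, each at its lowest located minimum at ωB97M-V/def2-TZVP//B3LYP-D3(BJ)/def2-SVP in the gas phase on the Z-alkene path, 19.5 kcal/mol, is higher than that on the E-alkene path, 16.1 kcal/mol. Finally, we read the two barriers again from the level used for the geometries: the barrier in electronic energy above the reactant at its lowest located minimum at B3LYP-D3(BJ)/def2-SVP in the gas phase on the E-alkene path, 35.1 kcal/mol, is higher than that on the Z-alkene path, 24.2 kcal/mol.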